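`CC(C)/[CH:5]=[S+:2]/[O-:1].Brc1ccc([CH:7]=[CH2:4])cc1`

Which atoms make up the ring in which the bonds change? At the saddle point the reacting atoms form a ring of five, C5, S2, O1, C4 and C7, and its shape is exo. The reaction as drawn is `CC(C)/[CH:5]=[S+:2]/[O-:1].Brc1ccc([CH:7]=[CH2:4])cc1>>CC(C)[C@@H:5]1[S:2][O:1][CH2:4][C@H:7]1c1ccc(Br)cc1`.

The step drawn here, read from left to right, is a 1,3-dipolar cycloaddition of a sulfine (a thiocarbonyl oxide) to an alkene.

This sulfine has two forms, and this step starts from the one with the larger group on carbon across from the oxygen; its barrier and reaction energy count from that form alone.

What does the sulfine bring to that ring? It supplies three atoms in a row. C5 bears a hydrogen and an isopropyl group and is joined by a double bond to S2. S2 carries a formal positive charge and is joined by a single bond to O1, which carries a formal negative charge.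

What does the alkene bring? It supplies the other two atoms, joined by a double bond. C4 is a methylene end with two hydrogens. C7 bears one hydrogen and a benzene ring, and the bromine stands para to C7 on that ring.

Which bonds change? Two bonds form: C5-C7 joins the two carbon ends, and O1-C4 joins the oxygen to the methylene end. C5-S2 drops to a single bond. C7-C4 drops to a single bond.

What is new in the product? It holds a saturated five-membered ring with sulfur bonded to oxygen, and S2 and O1 are drawn with no formal charge. C5 and C7 are now stereocentres, each with a hydrogen and its substituent.

Both barriers count from the separated molecules, at B3LYP-D3(BJ)/def2-SVP in the gas phase, with geometries and harmonic frequencies of that level; in this class two molecules meet at the saddle point. To the electronic barrier is added the change in zero-point energy, the energy that a molecule's vibrations keep even at absolute zero. In electronic energy the barrier is 7.5 kcal/mol, with zero-point energy 9.0 kcal/mol: this step's correction comes to +1.5 kcal/mol. Over 491 counted steps of the class: a median correction of +1.5 kcal/mol, +1.3 kcal/mol to +1.8 kcal/mol for four in five; this step's correction lies inside that range. On a further step of the class add 1.5 kcal/mol to the electronic barrier and keep a margin of 0.3 kcal/mol: that held in at least four of five counted steps. On this step the rule predicts 9.0 kcal/mol, the calculation finds 9.0 kcal/mol, 0.0 kcal/mol away, inside the margin. Oxidised sulfur needs a larger basis than def2-SVP. B3LYP-D3(BJ)/def2-SVP puts this step's electronic barrier too low: on the same geometries ωB97M-V/def2-TZVP gives 18.8 kcal/mol.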